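`CC(=O)[CH:4]=[N+:1]=[N-:9].CC(=O)[C:7](C)=[CH2:6]`

The ring in which the bonds change holds five atoms at the saddle point, C4, N1, N9, C6 and C7, and the reaction that passes through it is `CC(=O)[CH:4]=[N+:1]=[N-:9].CC(=O)[C:7](C)=[CH2:6]>>CC(=O)[C@@H:4]1[N:1]=[N:9][CH2:6][C@:7]1(C)C(C)=O`. Read from the left, the diazo ketone has C4 carrying one hydrogen and an acetyl group, and C4 is joined by a double bond to N1, which bears a formal positive charge. N1 is in turn joined to the terminal N9, which bears a formal negative charge. The other molecule is an unsaturated ketone. Its C7 carries a methyl group and an acetyl group and is joined by a double bond to C6, a methylene end. The diazo ketone contributes a chain of three atoms, C4, N1 and N9, and the unsaturated ketone contributes two, C7 and C6. Joining the ends of the chain to these two carbons takes two new bonds, and the drawn product tells which end meets which. C4-C7 forms, and N9-C6 forms. C4-N1 drops to a single bond. C7-C6 drops to a single bond. N1-N9 is drawn double on both sides of the arrow, and the formal charges on N1 and N9 are gone from the product as drawn. The product is a five-membered ring with a nitrogen-nitrogen double bond in it. C4 keeps its hydrogen and its acetyl group. C7 keeps its methyl and acetyl groups and is bonded to four carbons. C6 keeps its two hydrogens and is bonded to N9 and C7. The two acetyl groups thus stand on neighbouring ring carbons, the pair joined by the new C4-C7 bond. No atom leaves and no hydrogen moves: everything in the two reactants is found in the product.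

Each number in a solvent rests on single points at the gas-phase geometries, in electronic energy at B3LYP-D3(BJ)/def2-SVP, and is set against the gas phase; the barrier is counted from the complex of the two partners; up to 0.5 kcal/mol counts as about the same. The calculation arrives at a barrier of 21.2 kcal/mol in the gas phase. In acetonitrile the conductor-like model lowers the barrier by 0.8 kcal/mol and SMD lowers it by 1.8 kcal/mol. In toluene the conductor-like model lowers the barrier by 0.4 kcal/mol and SMD lowers it by 1.2 kcal/mol: the first counts as about the same as in the gas phase. Acetonitrile and toluene leave the barrier about where the other does, 0.4 kcal/mol apart, both in the conductor-like model. The charges are IAO charges. The labelled atoms are C4, N1 and N9 of the diazo ketone and C6 and C7 of the unsaturated ketone: at them C4-C7 and N9-C6 form, C4-N1 and C7-C6 each drop to a single bond, and N1-N9 is drawn double on both sides. The labelled atoms bear 0.25 e less charge, whatever its sign, at the transition state than at the reactant end of the path. In every 100 steps computed alike whose labelled atoms bear over 0.10 e less charge, signs aside, at the transition state, acetonitrile in the conductor-like model lowers the barrier in 31, raises it in 33 and leaves it about the same in 36: this step belongs to the 31 with the lower barrier; in SMD acetonitrile lowers this step's barrier.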